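`c1coc([CH2:5][OH:3])n1.C[CH:4]=[O:6]>>c1coc([CH:5]=[O:3])n1.C[CH2:4][OH:6]` and `Brc1ccc([CH2:5][OH:3])cc1.C[CH:4]=[O:6]>>Brc1ccc([CH:5]=[O:3])cc1.C[CH2:4][OH:6]`.

One class holds both reactions shown: taken from left to right as drawn, either one is an uncatalysed transfer of two hydrogens from an alcohol to a carbonyl group.

Single change between the two: the group on C5, oxazol-2-yl in the oxazol-2-yl member, 4-bromophenyl in the 4-bromophenyl member. Left-hand side, each member: a primary alcohol, with C5 carrying the group, H5 and O3, and O3 carrying H3, plus acetaldehyde, with C4 and O6 as its carbonyl pair. Right-hand side, each member: an aldehyde, with the group still on C5, plus ethanol. Same bookkeeping for both: H5-C4 and H3-O6 are the new bonds; H5-C5 and O3-H3 are gone. C5-O3 rises to a double bond and C4-O6 drops to a single bond. Where the changed group sits: on both sides it is bonded directly to C5, through a ring carbon, so it stands on an atom whose bonds change. In the oxazol-2-yl member that ring carbon lies between the ring oxygen and the ring nitrogen. In the 4-bromophenyl member the bromine is further off, para to the ring carbon bonded to C5. C4 and O6 belong to the other molecule on each side, with no bond to the group.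

Two reaction energies within 1.0 kcal/mol of each other are too close to call; otherwise the more negative one is named as the lower; at neither level is a structure relaxed again: reactants and products stand as optimised at B3LYP-D3(BJ)/def2-SVP; gas phase and electronic energy are common to the four reaction energies; a reaction energy is, for both members, the difference between the separate, relaxed molecules of the two sides, left-hand side subtracted from right-hand side.

At B3LYP-D3(BJ)/def2-SVP the reaction energy of the oxazol-2-yl member is 2.0 kcal/mol and that of the 4-bromophenyl member -3.2 kcal/mol; the two differ by 5.2 kcal/mol, with the 4-bromophenyl member the lower.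

For the reaction energy at B3LYP-D3(BJ)/def2-TZVP the calculation returns 2.0 kcal/mol for the oxazol-2-yl member and -3.2 kcal/mol for the 4-bromophenyl member, so that the 4-bromophenyl member lies 5.2 kcal/mol lower.

On paper, the 4-bromophenyl member's reaction forwards and the oxazol-2-yl member's backwards add up to an exchange, whose energy is the 4-bromophenyl member's reaction energy less the oxazol-2-yl member's.

The oxazol-2-yl member's reaction energy shifts by 0.0 kcal/mol between B3LYP-D3(BJ)/def2-SVP and B3LYP-D3(BJ)/def2-TZVP; the 4-bromophenyl member's shifts by 0.0 kcal/mol; the difference is -5.2 kcal/mol both times: unchanged to the tenth.

For 249 pairs from 225 reactions of the class, a pair's difference changes by a median of 0.4 kcal/mol, against 1.0 kcal/mol for a reaction energy alone, both as sizes; in eight pairs out of ten the change is 0.8 kcal/mol or less; for the 157 pairs that can be ranked at B3LYP-D3(BJ)/def2-SVP, the ranking at B3LYP-D3(BJ)/def2-TZVP is the same in 146, reversed in none and too close to call in 11; this pair is part of that count.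

On a further pair from this class, the difference at B3LYP-D3(BJ)/def2-SVP is kept as the estimate at B3LYP-D3(BJ)/def2-TZVP, with 0.8 kcal/mol either way covering eight cases out of ten; of the 157 ranked pairs the ranking survives in 146; for a single reaction energy the median shift is 1.0 kcal/mol, two times the difference's 0.4 kcal/mol or more; the 0.8 kcal/mol reflects how the differences scatter, not how accurate either level is.

The rule holds exactly here: the difference is the same to the tenth at both settings; the 4-bromophenyl member stays the lower member, at B3LYP-D3(BJ)/def2-SVP and at B3LYP-D3(BJ)/def2-TZVP.

How often such an estimate holds was counted on some computed cases of the class; for further cases it may hold less often.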